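`[nH]1ccc2c1ncnc2N1CC[C:2]([C:7](=[O:6])[N:1]2[C@@H:8](CC[CH2:4]2)[c:3]2[cH:5]cccc2)(N)CC1`

A piperidine ring forms the centre of this molecule. Its nitrogen is bonded to the pyrimidine ring of a pyrrolopyrimidine, in which pyrimidine and pyrrole share an edge, and the ring carbon C2 across from that nitrogen carries an amino group and the carbonyl carbon C7. Through C7 the piperidine is joined to the nitrogen N1 of a pyrrolidine ring, and the pyrrolidine carbon C8 bears a phenyl ring through C3: `[nH]1ccc2c1ncnc2N1CC[C:2]([C:7](=[O:6])[N:1]2[C@@H:8](CC[CH2:4]2)[c:3]2[cH:5]cccc2)(N)CC1`.

Both energies and geometries rest on a neural network potential named OrbMol v2.

The moving part is the link C7-N1, with O6 and C2 on its carbonyl end and the ring atoms C4 and C8 on its nitrogen end.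

The step is a rotation about the bond from carbon to nitrogen of a tertiary amide.

C4 is a plain methylene, whereas C8 is a stereocentre with the phenyl group attached, and C5 marks a ring carbon of that phenyl group beside C3. The drawing leaves several matters open. Which pyrrolidine carbon lies on the side of O6 at each end of the path, and how do the groups on N1 stand at the top? What becomes of the axis and of the shape at N1? Do the piperidine and the phenyl group take part? How much energy does the passage take, and do start and end differ?

The side of O6 is held by C8 before the turn and by C4 after the turn. The torsion angle O6-C7-N1-C4 passes from about 135° through 48° at the transition state to about -10°. The dihedral angle O6-C7-N1-C8 passes from about -15° through -74° at the transition state to about 165°. At the transition state both groups on N1 lean toward O6, one on each face of the carbonyl plane.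

C7-N1 is 1.37 Å before the turn, 1.44 Å at the transition state and 1.36 Å after the turn. Before the turn the angle sum at N1 is 355°, at the transition state about 335°, after the turn 360°. C7-O6 passes from 1.22 Å through 1.21 Å at the transition state to 1.22 Å.

The neighbouring groups join the motion. C2-C7 turns as well on the way. C7-C2 goes from 1.54 Å before the turn to 1.53 Å in the transition structure and to 1.56 Å after the turn. The group joined through C8-C3 turns as well. The torsion N1-C8-C3-C5 is about -50° before the turn, -43° at the saddle point and about -10° after the turn.

The potential was trained to match ωB97M-V in def2-TZVPD.

The energies complete the account of this case.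

Counting starts at the starting form, with gas-phase electronic energy.

The path from the starting form involves a climb of 7.0 kcal/mol to the saddle point.

The path was traced from a single initial conformer.

End minus start is 0.4 kcal/mol, too little to call one the lower.

Just one of the two ways over the top was calculated.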